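`CC[N:5]([SiH3:1])[C:9](C)=[O:4]>>CC/[N:5]=[C:9](\C)[O:4][SiH3:1]`

`CC(C)(C)[N:5]([C:9](C)=[O:4])[SiH3:1]>>CC(C)(C)/[N:5]=[C:9](\C)[O:4][SiH3:1]`

As drawn, from left to right, either reaction is a 1,3-shift of a silyl group from nitrogen to oxygen.

The ethyl member and the tert-butyl member share the same reacting atoms: an amide nitrogen, N5, carries the silyl group at Si1 and is bonded to the carbonyl carbon C9, which bears a methyl group and the carbonyl oxygen O4. Each reactant is a silylated acetamide. In both reactions, Si1-O4 forms and Si1-N5 breaks, while N5-C9 rises to a double bond and C9-O4 drops to a single bond. The one group that is changed sits directly on N5, an atom that loses its bond to silicon and gains a double bond to carbon: an ethyl group in the ethyl member, a tert-butyl group in the tert-butyl member. Each product is a silyl imidate, with the silyl group on O4 and the ethyl or tert-butyl group still on N5.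

Every barrier below is an electronic energy at B3LYP-D3(BJ)/def2-SVP; the zero of both barriers is the reactant at its lowest located minimum; which barrier is the lower is said only for gaps over 1.0 kcal/mol; each structure is the one optimised in the gas phase, with the solvent model added by a single-point calculation. In the gas phase one finds a barrier of 13.6 kcal/mol for the ethyl member and of 7.6 kcal/mol for the tert-butyl member, a gap of 6.0 kcal/mol with the tert-butyl member as the lower. In a conductor-like polarizable continuum model of toluene, the ethyl member has a barrier of 13.7 kcal/mol and the tert-butyl member one of 7.7 kcal/mol; between the two lies a gap of 6.0 kcal/mol, the tert-butyl member being the lower. The barriers move by +0.1 kcal/mol for the ethyl member and by +0.1 kcal/mol for the tert-butyl member between the gas phase and the conductor-like model of toluene: taken as the tert-butyl member's barrier less the ethyl member's, the gap is -6.0 kcal/mol before the change and after, the same to the tenth. Taking the counted pairs of the class together, 244 pairs of 171 reactions, barriers move by 0.4 kcal/mol in the median, gaps by 0.1 kcal/mol, each taken without its sign; in eight of ten pairs the gap moves by 0.3 kcal/mol at most; 162 of the pairs have a gap that is called in the gas phase: in the conductor-like model of toluene the order is kept in 155 of these, turned round in none and too close to call in 7; this pair is among those counted. For a further pair of this class, the gap in the conductor-like model of toluene is usually found within 0.3 kcal/mol of the gap in the gas phase; against a gap's 0.1 kcal/mol, a barrier's own median move is 0.4 kcal/mol: twice as much or more; what is counted is what the change of medium does to a pair's gap, not the error of the continuum model. The gap of this pair moves by 0.0 kcal/mol, which lies within the 0.3 kcal/mol that covers eight cases of ten; the order of the two holds, with the tert-butyl member the lower in the gas phase as in the conductor-like model of toluene.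

How often such an estimate holds was counted on some computed cases of the class; for further cases it may hold less often.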